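Question: for the step `O=C1N2C[C@@H:9]2[CH2:1][NH:2]1>>[O-]C(=[N+]1C[CH2:9]1)[NH+:2]=[CH-:1]`, how high is the barrier, how long are the changing bonds at the transition state, and where along the path does that transition state lie?

On seeing the structures, the forecaster thought of a fragmentation of the five-membered ring joined to a migration of hydrogen across the very bond that opens. The drawn structures set the task. The reactant `O=C1[NH:2][CH2:1][C@H:9]2CN12` is a bicycle in which a five-membered ring holding a carbonyl group between two nitrogen atoms shares an edge with a three-membered ring of one nitrogen and two carbons. C9 is the carbon atom common to both rings, C1 is the ring carbon next to it, and N2 is the nitrogen that bears a hydrogen. In the step C1-C9 breaks, C1-H1 breaks and C9-H1 forms. The three reacting atoms make a ring of three at the transition state. The product `[CH-:1]=[NH+:2]C([O-])=[N+]1C[CH2:9]1` keeps the three-membered ring and is drawn with four formal charges: negative on oxygen and on C1, positive on N2 and on the ring nitrogen.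

The forecaster reasoned that cleaving a carbon-carbon single bond while moving a hydrogen across it should be very costly in itself. It thought that the three-membered ring would give no help, since that ring was expected to survive and to take up positive charge on its nitrogen. The forecaster mistakenly held that only the passing of negative charge from C1 through N2 toward the oxygen could ease the cost (the lone pair on the product's carbene-like C1 cannot spread to the oxygen, and N2 is instead a π donor to C1). From this a very high barrier was expected. The forecaster judged the change to be strongly uphill and inferred that the transition state should be late. It therefore pictured C1-C9 as stretched toward a nonbonded distance, and it expected H1 to be close to C9 while still shared between the two carbon atoms.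

Now the calculation, geometry before energy. The path starts with a C1-C9 distance of 1.53 Å at the reactant end of the path and a C1-H1 distance of 1.10 Å. At the saddle point the calculation gives 1.35 Å for C9-H1 and 1.27 Å for C1-H1 and 2.21 Å for C1-C9 at the transition state. Of the two bonds to the moving hydrogen, C9-H1 at the transition state, 1.35 Å, is longer than C1-H1, 1.27 Å. The motion across the saddle point belongs to a single imaginary frequency of 1165i cm-1, and of the stretching of the three forming and breaking bonds in the imaginary mode, C9-H1 makes up 70%.

How far have the bonds changed there? A convention is needed for that: by bond order is meant the Wiberg bond order in the IAO basis, by charge the IAO charge, at B3LYP-D3(BJ)/def2-SVP. The calculation gives a C9-H1 bond order of 0.40 at the transition state, a C1-H1 bond order of 0.53 and a C1-C9 bond order of 0.44. In terms of progress, the three forming and breaking bonds have made 47% of their change in bond order on average. The calculation also finds a synchronicity of 0.91 at the transition state, and the path runs in one stage. On the carbon that is drawn as an anion in the product, the calculation puts C1 with a charge of -0.14 e at the reactant end of the path and then C1 with a charge of -0.29 e at the transition state.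

The energies come next, and they need their convention too: unless something else is named, an energy here is an electronic energy at ωB97M-V/def2-TZVP on geometries from B3LYP-D3(BJ)/def2-SVP in the gas phase, and a barrier is counted from the minimum at the reactant end of the path. For the climb to the saddle point the calculation gives a barrier of 99.9 kcal/mol in electronic energy above the minimum at the reactant end of the path at ωB97M-V/def2-TZVP//B3LYP-D3(BJ)/def2-SVP in the gas phase. For the whole step it gives a reaction energy of 58.9 kcal/mol in electronic energy between the minima at the two ends of the path at ωB97M-V/def2-TZVP//B3LYP-D3(BJ)/def2-SVP in the gas phase.

The verdicts are taken guess by guess. On the height: the blind forecast of 68.0 kcal/mol for the barrier in electronic energy above the minimum at the reactant end of the path at ωB97M-V/def2-TZVP//B3LYP-D3(BJ)/def2-SVP in the gas phase came out 31.9 kcal/mol too low. On the new bond to hydrogen: the blind forecast of 1.35 Å for C9-H1 at the transition state came out exactly right, which counts as a hit. On the opening ring bond: the forecast of 2.15 Å for C1-C9 came out 0.06 Å too short, which counts as a hit. On the place of the saddle point along the path: the blind forecast that the transition state would be late does not hold: this is a central transition state.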